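How high is the barrier to swinging one ring past its neighbour in each of the compounds on my desk this week? The step, each time, is a rotation about the bond between two aromatic rings, through the plane. Every drawing below pairs a chlorinated benzene ring with a fused heterocycle, and the single bond joining the pair is the axis of interest. Behind geometries and energies stands the neural network potential OrbMol v2. I worked through the drawings one at a time, reading the atoms on either side of the axis before looking at any figure.

The opening drawing, case A, is `Clc1c[c:1](Cl)[c:8](-[c:5]2[n:2]nc3nnc(N4CCCC4)[n:7][n:3]32)[cH:6]c1`. Its benzene ring hangs by C8 from C5 of a fused pair of nitrogen-rich rings, with a pyrrolidine attached through its nitrogen on the far edge of that pair, next to N7. A further chlorine sits opposite C8 on the benzene ring. Next to the axis of case A, N2 is bare, N3 belongs to a fused ring, C6 bears a hydrogen and C1 bears a chlorine. At the saddle point N3 of case A faces C6 and N2 faces C1. The twist of one ring against the other of case A moves from about 50° through 0° in the transition state to about 50°.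

Next comes case B, `COc1c(Cl)c[c:13](Cl)[c:14](-[c:15]2[n:9]c(C)nc3[nH]cc([F:11])[c:16]32)[cH:10]1`. Here the benzene ring hangs by C14 from C15 of a pyrimidine fused to a pyrrole. The pyrimidine carries a methyl group, the pyrrole keeps a hydrogen on its nitrogen, and F11 sits on the pyrrole carbon bonded to C16. The benzene ring also holds a methoxy group on the carbon beside C10, with a further chlorine next to that methoxy group. Around C15-C14 of case B, C13 bears a chlorine, C10 bears a hydrogen, C16 belongs to a fused ring and N9 is bare. In the flat form of case B C16 lines up with C10, and N9 with C13. In the form it leaves the twist of one ring against the other of case B is about 55°, at the saddle point 0°, in the form it reaches about 55°.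

Last comes case C, `CN(C)c1nc2[c:20]([c:22](-[c:21]3[cH:17]ccc[c:23]3[Cl:18])[n:19]1)CNC(=O)N2c1c(Cl)cccc1Cl`. A chlorobenzene ring hangs by C21 from C22 of a pyrimidine. That pyrimidine carries a dimethylamino group on the carbon between its ring nitrogens, and a cyclic urea is fused along the edge that includes C20. The urea nitrogen bonded to the pyrimidine carries a dichlorophenyl ring of its own, well away from the axis. Next to the axis of case C, C17 bears a hydrogen, C23 bears a chlorine, N19 is bare and C20 belongs to a fused ring. Going through the plane brings C23 of case C past N19 and C17 past C20. The angle between the two ring planes of case C reads 5° at the saddle point, against about 75° in the form it leaves and about 75° in the form it reaches.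

How do the barriers rank across the set? Numbers mean gas-phase electronic energy, counted from the starting form. The calculation finds a saddle point 2.6 kcal/mol above the start for case A and a climb of 7.7 kcal/mol to the saddle point for case B. The set ends with a barrier of 14.2 kcal/mol for case C. Each barrier comes from one starting conformer only. Each transition state also offers a contact worth noting in the margin. At the transition state, where N3 of case A meets C6, N7···H6 is down to 2.15 Å. On the edge where C16 of case B faces C10, the closest contact at the saddle point is F11···H10 at 1.90 Å. Where C23 of case C passes N19, Cl18···N19 closes to 2.82 Å in the transition state. Set side by side, the figures give the ranking I asked about. The barriers rise in the order case A, case B, case C. The end minus the start of case A comes to 0.1 kcal/mol, and the two count as level. The molecules differ in more than the groups beside the axis. Read the ranking with the whole drawing in view, from the pyrrolidine to the urea. The end minus the start of case B is 0.0 kcal/mol, too little to call one the lower. Each molecule has one computed saddle point here, and more may exist. End minus start of case C is 0.0 kcal/mol, too little to call one the lower. Keep these figures beside the drawings when you plan the next analogue. The potential stands in for ωB97M-V with def2-TZVPD.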